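Which bonds have to be made and broken in `C[N-:2][N+:5]#[C:9]C(F)(F)F.CC(=O)O[CH:4]=[CH2:7]>>CC(=O)O[C@@H:4]1[N:2](C)[N:5]=[C:9](C(F)(F)F)[CH2:7]1`?

Two bonds have to be made, C9-C7 and N2-C4. As drawn, from left to right, this step is a 1,3-dipolar cycloaddition of a nitrile imine to an alkene.

The left side holds two separate molecules. The first is the nitrile imine `C[N-:2][N+:5]#[C:9]C(F)(F)F`, whose reacting atoms run N2, N5, C9, with a formal negative charge on N2, a formal positive charge on N5 and a triple bond between N5 and C9. The second is vinyl acetate `[CH2:7]=[CH:4]OC(C)=O`, whose double bond joins C4 to C7.

The new bond C9-C7 joins the carbon bearing the trifluoromethyl group to the methylene end of the alkene. The new bond N2-C4 joins the nitrogen bearing the methyl group to the alkene carbon bearing the acetate oxygen. The drawing pulls no pair of atoms apart: C7-C4 drops to a single bond, and C9-N5, drawn triple on the left, is drawn double on the right.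

The right side holds one molecule, `CC(=O)O[C@H:4]1[CH2:7][C:9](C(F)(F)F)=[N:5][N:2]1C`, with a ring of five atoms running C4, N2, N5, C9, C7. This product is neutral atom by atom as drawn, with neither formal charge left on N2 or N5, and it is drawn with one configuration at C4.

Both reaction energies are taken between the separate, relaxed molecules of the two sides, the reactant side's energy being taken off the product side's; the class is one in which two molecules become one; the level is B3LYP-D3(BJ)/def2-SVP in the gas phase, for geometries and harmonic frequencies too. This step's reaction energy: -74.3 kcal/mol in electronic energy, -69.3 kcal/mol with zero-point energy; the correction is +5.0 kcal/mol. Zero-point energy is what vibrations hold even at absolute zero; where two molecules join, part of their translation and rotation turns into new vibrations, which add to the product side's zero-point energy. Whatever the class, over 22,029 computed steps in which two molecules become one, the largest with 28 non-hydrogen atoms, the middle one of the corrections is +4.5 kcal/mol; four in five stay between +3.4 kcal/mol and +5.6 kcal/mol; for a similar step of a class not counted here: add 4.5 kcal/mol to its electronic reaction energy; margin 1.1 kcal/mol. That count is mostly of cycloadditions, though, and a whole class of any kind can lie outside its margin. Among 324 counted steps of this class the median correction is +5.7 kcal/mol; +4.5 kcal/mol to +6.3 kcal/mol holds four in five; this step's own correction lies inside that range. With the class known, add 5.7 kcal/mol to a further step's electronic reaction energy to get the one with zero-point energy, with a margin of 1.2 kcal/mol, that range's farthest reach from its median; the margins told here describe the correction's spread, not the reaction energy's accuracy. Here the rule by the count of molecules yields -69.8 kcal/mol and the calculation -69.3 kcal/mol: a gap of 0.5 kcal/mol, inside that rule's margin of 1.1 kcal/mol. With the class's median instead, -74.3 kcal/mol plus 5.7 kcal/mol makes -68.6 kcal/mol, 0.7 kcal/mol away from the computed -69.3 kcal/mol, inside the class's margin of 1.2 kcal/mol; on this step the rule by the count of molecules is the closer of the two.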